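`c1cc(c2c(nc(nc2N)[O:2][C@H:5]2[CH2:7][CH2:6][C@H:1]([CH3:8])[CH2:4][CH2:3]2)n1[C@@H]1[C@@H](O)C[C@H](C1)C(=O)N)=O`

A methyl group, C8, sits on C1 of a cyclohexane ring, and an ether oxygen, O2, sits on C5. That oxygen ties the ring to a pyrimidine fused to a pyridone, which carries an amino group and a ring carbonyl. A ring nitrogen of that fused system holds a cyclopentane bearing a hydroxyl and a primary amide. Here is the whole molecule: `c1cc(c2c(nc(nc2N)[O:2][C@H:5]2[CH2:7][CH2:6][C@H:1]([CH3:8])[CH2:4][CH2:3]2)n1[C@@H]1[C@@H](O)C[C@H](C1)C(=O)N)=O`.

The moving part is the ring C1-C6-C7-C5-C3-C4. C1 and C5 face each other across it, with C6 and C7 along one side and C3 and C4 along the other. Each of those four ring carbons carries only hydrogens, and each of C1 and C5 carries its substituent and a hydrogen.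

The step is a cyclohexane ring leaving its chair. No bond forms or breaks, and the heterocycle simply rides on O2 as the ring folds. Both energies and geometries were obtained with OrbMol v2, which is a neural network potential.

The drawing fixes the stereocentres at C1 and C5, but it leaves several things open. Do C8 and O2 stand axial or equatorial in the starting chair? What shape does the ring reach when it leaves that chair? How much pucker does it carry at each stage, and how high is the climb?

The chair is the one in which C8 on C1 is equatorial and O2 on C5 is equatorial. The ring starts as a chair and ends as a twist-boat. At the transition state the total pucker of the ring comes to 0.59 Å; it is 0.57 Å in the chair and 0.79 Å in the twist-boat.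

Barriers start from the first minimum, in gas-phase electronic energy. The climb out of the chair takes a barrier of 11.2 kcal/mol. The barrier rests on one starting conformer. The second minimum sits 5.8 kcal/mol above the first, and 5.4 kcal/mol for the reverse step holds the ring in the twist-boat. The potential imitates ωB97M-V/def2-TZVPD.

The methyl and the oxygen stay on their carbons throughout, and the cyclopentane travels along with the fused rings. This is the first leg of a ring inversion; the way on to the other chair was not computed.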